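Let's start with the drawing, and I want you to read it with me: `FC(F)(F)[C:7]#[C:1][CH2:4][B:5]1OCCO1.[CH2:2]=[O:8]>>FC(F)(F)[C:7](=[C:1]=[CH2:4])[CH2:2][O:8][B:5]1OCCO1`. On the left stand two molecules. In the boron compound, C7 carries the trifluoromethyl group and is triply bonded to C1. C1 is joined to the methylene carbon C4, and C4 holds B5. The ring around that boron has five atoms: the boron, two oxygens and two carbons. In the other molecule, C2 is a carbonyl carbon bearing two hydrogens, and O8 is its oxygen. On the right, C2 sits on C7, O8 sits on B5, and C4 has parted from B5.

The step drawn here, read from left to right, is a propargylboration of an aldehyde, in which the far end of the triple bond takes the carbonyl carbon over a ring of six.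

Now list the changes for yourself, with a pencil and the drawing alone. C7-C2 forms, B5-O8 forms, and C4-B5 breaks: two bonds form and one breaks. C1-C4 rises to a double bond and O8-C2 drops to a single bond, while C7-C1 is triple on the left and double on the right. Walk round the atoms that take part and you pass C7, C1, C4, B5, O8 and C2, then come back to C7.

You have the atoms in mind, so let us walk the path from the reactant end. Two conventions come along. The bond orders are of Wiberg's kind, in the IAO basis. Energies are given in electronic energy at B3LYP-D3(BJ)/def2-SVP in the gas phase and a barrier is counted from the complex of the two partners, unless something else is named.

Keep your eye on C7-C2, B5-O8 and C4-B5: 49% of the way along the stretch of the path in which the bonds change, the electronic energy at B3LYP-D3(BJ)/def2-SVP in the gas phase lies 9.3 kcal/mol above the complex of the two partners; C7-C2 measures 2.37 Å (bond order 0.19), B5-O8 measures 1.59 Å (0.63), C4-B5 measures 1.71 Å (0.70).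

Where does the transition state lie? 54% of the stretch of the path in which the bonds change lies before the transition state.

How high is it? The calculation gives a barrier of 9.5 kcal/mol in electronic energy above the complex of the two partners at B3LYP-D3(BJ)/def2-SVP in the gas phase. Right beside it stands a barrier of 11.3 kcal/mol in electronic energy above the complex of the two partners at ωB97M-V/def2-TZVP//B3LYP-D3(BJ)/def2-SVP in the gas phase.

How far have the three bonds come at that point? The three forming and breaking bonds have made 37% of their change in bond order at the transition state, on average: by that measure (under 40% early, over 60% late) it is early; where it lies on the way, in per cent of the stretch, is another measure.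

And which has come further there, B5-O8 or C4-B5? B5-O8 is further along than C4-B5 at the transition state.

Do the bonds change together or one after the other? Along the path C7-C2 and C4-B5 change together, and along the path B5-O8 changes before C4-B5.

Where on the stretch is each bond half changed? B5-O8 is half changed at 43% of the stretch of the path in which the bonds change; C7-C2 is half changed at 67% of that stretch; C4-B5 is half changed at 68% of that stretch.

The path runs in two stages through a single transition state, with no minimum between them.

Now go on along the path and read C7-C2, B5-O8 and C4-B5 again: 98% of the way along the stretch of the path in which the bonds change, the electronic energy at B3LYP-D3(BJ)/def2-SVP in the gas phase lies 23.2 kcal/mol below the complex of the two partners; C7-C2 measures 1.57 Å (bond order 0.92), B5-O8 measures 1.37 Å (1.09), C4-B5 measures 2.40 Å (0.09).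

The path goes on beyond the point at 98% of that stretch: the energy there is still 19.5 kcal/mol above the minimum at the product end of the path. For the step as drawn, the calculation finds a reaction energy that comes to -42.7 kcal/mol in electronic energy between the minima at the two ends of the path at B3LYP-D3(BJ)/def2-SVP in the gas phase.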